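The reaction `CO[C:5](=O)[C@:7]1(C)[CH:1]=[CH:3][CH:6]=[C:2]1C(F)(F)F>>CO[C:5](=O)[C@:2]1(C(F)(F)F)[C:7](C)=[CH:1][CH:3]=[CH:6]1` starts from a ring carbon, C7, that bears a methyl group and a methyl ester, with a trifluoromethyl group on its ring neighbour C2. The step drawn here, read from left to right, is a [1,5]-sigmatropic shift of an acyl group around a cyclopentadiene ring. The atoms C7, C1, C3, C6 and C2 make up a five-membered ring. C7 is its one saturated carbon and carries four different groups: the ester through its carbonyl carbon C5, the methyl group, and the ring atoms C1 and C2. The ring holds two double bonds, one between C1 and C3 and the other between C6 and C2, joined through the single bond between C3 and C6. C2 therefore carries no hydrogen, only the trifluoromethyl group beside its two ring bonds. C5 carries the carbonyl oxygen and a methoxy group, and C5-C7 is its one link to the ring. The acyl group that moves is this whole ester unit. C5-C7 breaks and C5-C2 forms, so C5 passes from C7 to its ring neighbour C2. In the same step C7-C1 rises to a double bond, C6-C3 rises to a double bond, C2-C6 drops to a single bond and C3-C1 drops to a single bond. No hydrogen atom changes place: C1, C3 and C6 each carry one on both sides of the arrow. In the product `CO[C:5](=O)[C@@:2]1(C(F)(F)F)[CH:6]=[CH:3][CH:1]=[C:7]1C`, C2 is the saturated ring carbon and bears the ester and the trifluoromethyl group, while C7, now doubly bonded to C1, has the methyl group as its one substituent. Geometries from B3LYP-D3(BJ)/def2-SVP; on them electronic energies in the gas phase, barriers from the reactant at its lowest located minimum. +1.5 kcal/mol: by so much this step's barrier moves from M06-2X/def2-TZVP, 33.8 kcal/mol, to ωB97M-V/def2-TZVP, 35.3 kcal/mol. For that change the class's median is +1.6 kcal/mol over 136 steps computed alike; eight of ten lie between +1.2 kcal/mol and +1.9 kcal/mol; this step lies inside that span. For a next step of this class computed alike: add the class's median to the barrier at M06-2X/def2-TZVP and allow for 0.4 kcal/mol: in eight of ten or more of these steps the sum lay that near the barrier at ωB97M-V/def2-TZVP. On this step itself 33.8 kcal/mol with the median added gives 35.4 kcal/mol, 0.1 kcal/mol from the 35.3 kcal/mol at ωB97M-V/def2-TZVP: within that allowance; with nothing added the two barriers lie 1.5 kcal/mol apart; this step is one of the 136 steps counted.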